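`C[C:8]#[N+:2][O-:4].CO[C:6]1=[CH:7]CCCC1=O`

Look at the ring of five reacting atoms at the saddle point: C8, N2 and O4 come from `C[C:8]#[N+:2][O-:4]`, and C6 and C7 come from `CO[C:6]1=[CH:7]CCCC1=O`. Read the drawn structures with me. In the open-chain molecule a methyl group sits on C8, N2 carries the formal positive charge and O4 the formal negative one. In the other molecule C6 bears a methoxy group and stands next to the ring carbonyl carbon, while C7 bears a hydrogen. What has to happen to reach `CO[C@@:6]12C(=O)CCC[C@@H:7]1[C:8](C)=[N:2][O:4]2`? Two bonds form, namely C8-C7 and O4-C6. The triple bond C8-N2 is drawn as a double bond in the product, and C7-C6 drops to a single bond. The product therefore holds a new ring joined to the old carbocycle along C6 and C7.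

Now you need an energy, and an energy always belongs to a level. All geometries here, the saddle point's and those of the minima, were optimised at B3LYP-D3(BJ)/def2-SVP; each other level is a single point on those geometries. Here is the convention: unless something else is named, an energy here is an electronic energy at B3LYP-D3(BJ)/def2-SVP in the gas phase, and a barrier is counted from the separated molecules.

How high is the barrier at each level you may meet? Which way, and by how much, does each level differ from the geometry's own? Take the barriers to begin with: on the geometries optimised at B3LYP-D3(BJ)/def2-SVP, the saddle point's and those of the minima on both sides, the barrier in electronic energy above the separated molecules in the gas phase comes to 4.6 kcal/mol at B3LYP-D3(BJ)/def2-SVP, 12.7 kcal/mol at B3LYP/6-31G(d), 3.8 kcal/mol at B3LYP-D3(BJ)/6-31G(d), 11.2 kcal/mol at ωB97M-V/def2-TZVP, 11.1 kcal/mol at ωB97X-D/6-311+G(d,p) and 13.4 kcal/mol at ωB97X-D/def2-TZVP.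

What about the reaction energy? At the geometry's own level the calculation finds a -41.4 kcal/mol reaction energy in electronic energy between the separate, relaxed molecules of the two sides at B3LYP-D3(BJ)/def2-SVP in the gas phase. The single points then yield a -36.6 kcal/mol reaction energy in electronic energy between the separate, relaxed molecules of the two sides at B3LYP/6-31G(d)//B3LYP-D3(BJ)/def2-SVP in the gas phase, and beside it a -44.8 kcal/mol reaction energy in electronic energy between the separate, relaxed molecules of the two sides at B3LYP-D3(BJ)/6-31G(d)//B3LYP-D3(BJ)/def2-SVP in the gas phase. Next you get a -49.6 kcal/mol reaction energy in electronic energy between the separate, relaxed molecules of the two sides at ωB97M-V/def2-TZVP//B3LYP-D3(BJ)/def2-SVP in the gas phase. The remaining two levels give a -46.0 kcal/mol reaction energy in electronic energy between the separate, relaxed molecules of the two sides at ωB97X-D/6-311+G(d,p)//B3LYP-D3(BJ)/def2-SVP in the gas phase and a -43.0 kcal/mol reaction energy in electronic energy between the separate, relaxed molecules of the two sides at ωB97X-D/def2-TZVP//B3LYP-D3(BJ)/def2-SVP in the gas phase.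

Now the shifts of the barrier, in the same order of levels. Set against B3LYP-D3(BJ)/def2-SVP, B3LYP/6-31G(d)//B3LYP-D3(BJ)/def2-SVP raises the barrier, counted from the separated molecules, by 8.1 kcal/mol, both in electronic energy in the gas phase. Set against B3LYP-D3(BJ)/def2-SVP, B3LYP-D3(BJ)/6-31G(d)//B3LYP-D3(BJ)/def2-SVP moves the barrier, counted from the separated molecules, by 0.7 kcal/mol, which counts as about the same, both in electronic energy in the gas phase. Then, set against B3LYP-D3(BJ)/def2-SVP, ωB97M-V/def2-TZVP//B3LYP-D3(BJ)/def2-SVP raises the barrier, counted from the separated molecules, by 6.6 kcal/mol, both in electronic energy in the gas phase. For the next level, set against B3LYP-D3(BJ)/def2-SVP, ωB97X-D/6-311+G(d,p)//B3LYP-D3(BJ)/def2-SVP raises the barrier, counted from the separated molecules, by 6.5 kcal/mol, both in electronic energy in the gas phase. And to close the list, set against B3LYP-D3(BJ)/def2-SVP, ωB97X-D/def2-TZVP//B3LYP-D3(BJ)/def2-SVP raises the barrier, counted from the separated molecules, by 8.8 kcal/mol, both in electronic energy in the gas phase.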